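`C[CH:1]=[N+:4]=[N-:2].CC(=O)N[C:7](C)=[CH2:9]`

The bonds to make here are C1-C7 and N2-C9, and the reaction that calls for them is `C[CH:1]=[N+:4]=[N-:2].CC(=O)N[C:7](C)=[CH2:9]>>CC(=O)N[C@@:7]1(C)[C@@H:1](C)[N:4]=[N:2][CH2:9]1`. I read it as I would read any scheme, one partner at a time. The diazo compound `C[CH:1]=[N+:4]=[N-:2]` has C1 as its carbon, carrying a methyl group and one hydrogen, with N4 as the middle nitrogen and N2 as the end nitrogen. The alkene `[CH2:9]=[C:7](C)NC(C)=O` has a methyl group and the nitrogen of the acetamide group on C7, while C9 is a methylene end. With C1 joined to C7 and N2 joined to C9, the product `CC(=O)N[C@:7]1(C)[CH2:9][N:2]=[N:4][C@@H:1]1C` holds a ring of five atoms: C7, C1, N4, N2 and C9. C1-N4 drops to a single bond, and C7-C9 drops to a single bond. The drawing also makes C7 and C1 stereocentres.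

As drawn, from left to right, this step is a 1,3-dipolar cycloaddition of a diazo compound to an alkene.

The geometries of the saddle point and of the minima on both sides were optimised at B3LYP-D3(BJ)/def2-SVP. At the saddle point the reacting atoms form a ring of five atoms. Every other level in this account is a single-point energy on those geometries, and the structures stay as they are while the energy method changes.

When I read a barrier in a paper, I ask which level it belongs to. What does a change of basis set alone do to this barrier? What does a change of both functional and basis set do? And what becomes of the reaction energy on the same geometries? Throughout, energies are given in electronic energy at B3LYP-D3(BJ)/def2-SVP in the gas phase and a barrier is counted from the complex of the two partners, unless something else is named.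

Take the basis set alone. In electronic energy in the gas phase, the change from B3LYP-D3(BJ)/def2-SVP to B3LYP-D3(BJ)/def2-TZVP//B3LYP-D3(BJ)/def2-SVP moves the barrier, counted from the complex of the two partners, by 0.6 kcal/mol: the two values count as about the same.

The next level changes both the functional and the basis set. In electronic energy in the gas phase, the change from B3LYP-D3(BJ)/def2-SVP to M06-2X/6-31G(d)//B3LYP-D3(BJ)/def2-SVP moves the barrier, counted from the complex of the two partners, by 0.8 kcal/mol: the two values count as about the same.

The last level pairs that second functional with the basis set of the opening change. In electronic energy in the gas phase, the change from B3LYP-D3(BJ)/def2-SVP to M06-2X/def2-TZVP//B3LYP-D3(BJ)/def2-SVP raises the barrier, counted from the complex of the two partners, by 3.0 kcal/mol.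

Those were the differences. Next come the barriers themselves, in the same order of levels, with the geometry's own level at the head. On the geometries optimised at B3LYP-D3(BJ)/def2-SVP, the saddle point's and those of the minima on both sides, the barrier in electronic energy above the complex of the two partners in the gas phase comes to 22.0 kcal/mol at B3LYP-D3(BJ)/def2-SVP, 22.6 kcal/mol at B3LYP-D3(BJ)/def2-TZVP, 22.8 kcal/mol at M06-2X/6-31G(d) and 25.0 kcal/mol at M06-2X/def2-TZVP.

The other number I look for on a scheme is the energy gap between the two ends of the path. It comes from the same geometries, level by level, in the same order. The calculation starts with a -21.8 kcal/mol reaction energy at B3LYP-D3(BJ)/def2-SVP in the gas phase, in electronic energy, between the minima at the two ends of the path. The opening single point has a -20.2 kcal/mol reaction energy at B3LYP-D3(BJ)/def2-TZVP//B3LYP-D3(BJ)/def2-SVP in the gas phase, in electronic energy, between the minima at the two ends of the path. The two remaining single points give a -32.6 kcal/mol reaction energy at M06-2X/6-31G(d)//B3LYP-D3(BJ)/def2-SVP in the gas phase, in electronic energy, between the minima at the two ends of the path and a -27.5 kcal/mol reaction energy at M06-2X/def2-TZVP//B3LYP-D3(BJ)/def2-SVP in the gas phase, in electronic energy, between the minima at the two ends of the path.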